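The four-membered ring ether `C=C1OCC1(C)C` splits into `C=C=C(C)C` and `C=O`, written with labels as `C=[C:3]1[O:5][CH2:2][C:9]1(C)C>>C=[C:3]=[C:9](C)C.[O:5]=[CH2:2]`. How high is the barrier above the reactant, and which of the two breaking ring bonds is further along at the transition state? Give the answer in the following convention. Bond orders (Wiberg, IAO basis) and IAO charges are ours, at B3LYP-D3(BJ)/def2-SVP on the geometries of the RGD1 data set. The saddle point and the energies are that set's own: electronic energies at B3LYP-D3/TZVP in the gas phase, each side as the set optimised it, each molecule on its own. The set assigned the saddle point to this reaction with a trained classifier, and it reports no path followed from it at a DFT level.

Which bonds change? In the reactant C3, O5, C2 and C9 make up the ring; C3 carries the methylene group outside the ring and C9 carries two methyl groups. C9-C2 breaks and C3-O5 breaks. In the products C9-C3 is a double bond of the allene, and C2-O5 is the double bond of the carbonyl compound.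

What kind of transition state is this? The reacting atoms form a ring of four atoms.

How would one judge the two breaking bonds from the structures alone? The forecaster reasoned that the two methyl groups on C9 would stabilise any radical or cationic character arising there. It reasoned that C9-C2 should therefore be the weaker link and should be strongly stretched. The forecaster thought that C3-O5 would gain from conjugation with the neighbouring double bond and would be lengthened only moderately.

How long are the two bonds? The optimised saddle point has 1.91 Å for C9-C2 and 2.09 Å for C3-O5 at the transition state. For the carbon-carbon bond, the forecast of 2.30 Å for C9-C2 came out 0.39 Å too long. The forecast of 1.90 Å for C3-O5 came out 0.19 Å too short.

How far has each come? In bond order, C9-C2 has made 53% of its change in bond order, and C3-O5 has made 77% of its change in bond order. At the transition state, C3-O5 is further along than C9-C2.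

How high should the barrier be? The forecaster expected an energy release from ring opening and from the two unsaturated products. It reasoned that this would ease the barrier, while it thought that breaking two bonds would keep the cost considerable.

The calculation gives a barrier above the reactant that comes to 74.3 kcal/mol. On that height, the blind forecast of 44.0 kcal/mol for the barrier came out 30.3 kcal/mol too low. The two sides differ by a 21.4 kcal/mol reaction energy. The way back has a reverse barrier above the separate products that comes to 52.9 kcal/mol. At this level the separate products lie above the reactant, so the forecaster's expectation of an energy release did not hold.

In short: a barrier of 74.3 kcal/mol above the reactant at B3LYP-D3/TZVP; C3-O5 further along than C9-C2 at the transition state.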